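In the ring of `C[c:10]1[n:4][n:1][cH:8][n:11][n:6]1`, C10 carries a methyl group and C8 carries a hydrogen, and each of these two carbons has a nitrogen on either side: N4 and N6 at C10, N1 and N11 at C8. The ring has six atoms, four of them nitrogen. The partner, `COC(=O)[C:7](OC(C)=O)=[CH2:3]`, is an alkene with a methylene end at C3; its other end, C7, carries an acetoxy group and a methyl ester group and has no hydrogen. The product side is one molecule, `COC(=O)[C@@:7]1(OC(C)=O)[C@@H:8]2[N:1]=[N:4][C@@:10](C)([N:6]=[N:11]2)[CH2:3]1`.

As drawn, from left to right, this step is a Diels-Alder reaction of an azine with an alkene.

Two bonds form. C10-C3 is a new bond from the methyl-bearing ring carbon to the methylene end of the alkene, and C8-C7 is a new bond from the hydrogen-bearing ring carbon to the alkene carbon with the two groups. No link between two atoms is gone as drawn; the other changes are changes of bond order. C3-C7 drops to a single bond. In the old ring, C10-N4 and C10-N6 each drop to a single bond, N1-C8 and N11-C8 each drop to a single bond, N4-N1 rises to a double bond and N6-N11 rises to a double bond.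

The product is a cage with C8 and C10 as its two junction carbons. Three bridges of two atoms each run between them: N1 and N4, N11 and N6, C7 and C3. That makes three six-membered rings. At C10 the methyl group now shares its carbon with C3; at C8 the hydrogen shares its carbon with C7, which carries the acetoxy and methyl ester groups.

Each reaction energy is taken between the separate, relaxed molecules of the two sides; all energies are electronic energies in the gas phase; only the level of the energy changes: the geometries are those of B3LYP-D3(BJ)/def2-SVP. At B3LYP/def2-SVP this step's reaction energy is -9.4 kcal/mol; at B3LYP-D3(BJ)/def2-SVP it is -20.2 kcal/mol: the reaction energy shifts by -10.8 kcal/mol. Within the class, over 586 counted steps, the same change of level shifts the reaction energy by -10.4 kcal/mol in the median, by -12.3 kcal/mol to -8.6 kcal/mol in eight of ten; among those counted, this step lies inside that span. Given a further step of the class, take 10.4 kcal/mol off the value at B3LYP/def2-SVP, and the result estimates its reaction energy at B3LYP-D3(BJ)/def2-SVP, allowing 1.9 kcal/mol, that span's farthest reach from its median; that margin is on the change of level alone. Applied to this step, the rule turns -9.4 kcal/mol into -19.8 kcal/mol (less 10.4 kcal/mol); the calculation at B3LYP-D3(BJ)/def2-SVP has -20.2 kcal/mol; 0.4 kcal/mol apart, inside the margin.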